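A: On seeing `C[C:8]#[C:4][C@@H:1](c1ncco1)[O:3][CH:9]=[CH2:2]>>C[C:8]([CH2:2][CH:9]=[O:3])=[C:4]=[CH:1]c1ncco1` the forecaster reasoned that the oxazole ring on C1 would conjugate with the developing end of the allene.

B: The step drawn here, read from left to right, is a propargyl Claisen-type [3,3]-sigmatropic rearrangement to an allene. In the computed transition state, the group on the carbon losing its bond to oxygen is pseudo-axial: seen along the breaking bond, it lies nearer than that carbon's hydrogen to the carbon beyond the oxygen; the pseudo-equatorial arrangement was not computed, so this barrier is that of the pseudo-axial arrangement alone and is not shown to be the reaction's lowest. Before we follow that thought, what can be read off the drawing alone?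

A: The oxazole ring stays on C1, and a methyl group stays on C8. C2 is the terminal vinyl carbon, and C8 is the alkyne carbon that bears the methyl group. C2-C8 forms and O3-C1 breaks. C2-C9 drops to a single bond, and C4-C8 drops to a double bond. C9-O3 rises to a double bond, and C1-C4 rises to a double bond. The atoms C8, C4, C1, O3, C9 and C2 make up the ring of six at the transition state.

B: What did the forecaster take from the ring on C1?

A: It reasoned that the ring would accept some radical character as the carbon-oxygen bond loosened. The forecaster inferred that bond breaking at C1 should run somewhat further along than bond making at C8.

B: And the carbonyl appearing at C9?

A: The forecaster thought that this gain should make the step clearly downhill. It reasoned that this should push the transition state toward the reactant side. The forecaster argued that the oxazole ring should pull the breaking bond the other way.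

B: Where did that leave the geometry?

A: The forecaster pictured a stretched carbon-oxygen bond and a carbon-carbon bond that would still be long. The forecaster concluded that the transition state should be central, since the breaking bond would already be well extended.

B: And the height of the climb?

A: The forecaster expected the oxazole ring to bring the barrier slightly beneath that of an unsubstituted propargyl vinyl ether.

B: Then let us take the calculation, starting with the forming bond. What distances does it have?

A: The optimised product carries a C2-C8 distance of 1.52 Å at the product end of the path, and the saddle point has a C2-C8 distance of 2.46 Å at the transition state. The forecast of 2.25 Å for C2-C8 came out 0.21 Å too short.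

B: And the breaking bond?

A: In the reactant the calculation has an O3-C1 distance of 1.43 Å at the reactant end of the path, and the saddle point shows an O3-C1 distance of 1.94 Å at the transition state. The forecast of 2.00 Å for O3-C1 came out 0.06 Å too long, which counts as a hit.

B: Lengths alone leave open how far each bond has come. What do the bond orders say?

A: The charges are IAO charges and the bond orders are of Wiberg's kind, in the IAO basis, at B3LYP-D3(BJ)/def2-SVP. The saddle point shows a bond order of 0.21 for C2-C8 at the transition state and a bond order of 0.40 for O3-C1. On the side of the former vinyl group stand a bond order of 1.37 for C9-O3 and a bond order of 1.57 for C2-C9. On the side of the former alkyne stand a bond order of 1.32 for C1-C4 and a bond order of 2.47 for C4-C8.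

B: How does that read as progress along the path?

A: O3-C1 has made 57% of its change in bond order, and C2-C8 has made 21% of its change in bond order. On average the two forming and breaking bonds stand at 39% of their change in bond order. The blind forecast that the transition state would be central does not hold: the transition state is early.

B: Now the energy. What lies between the two ends of the step?

A: Unless something else is named, an energy here is an electronic energy at ωB97M-V/def2-TZVP on geometries from B3LYP-D3(BJ)/def2-SVP in the gas phase, and a barrier is counted from the minimum at the reactant end of the path. For the whole step the calculation gives a reaction energy of -24.8 kcal/mol in electronic energy between the minima at the two ends of the path at ωB97M-V/def2-TZVP//B3LYP-D3(BJ)/def2-SVP in the gas phase.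

B: Does a continuum medium move the barrier?

A: Going from the gas phase to a conductor-like polarizable continuum model of acetonitrile at B3LYP-D3(BJ)/def2-SVP, in electronic energy, lowers the barrier, counted from the reactant at its lowest located minimum, by 1.3 kcal/mol. Going from the gas phase to a conductor-like polarizable continuum model of toluene at B3LYP-D3(BJ)/def2-SVP, in electronic energy, moves the barrier, counted from the reactant at its lowest located minimum, by 0.7 kcal/mol, which counts as about the same.

B: And the height of the barrier itself?

A: On the geometries optimised at B3LYP-D3(BJ)/def2-SVP, the saddle point's and those of the minima on both sides, the barrier in electronic energy above the minimum at the reactant end of the path in the gas phase comes to 22.0 kcal/mol at B3LYP-D3(BJ)/def2-SVP, 22.6 kcal/mol at B3LYP/6-31G(d), 29.7 kcal/mol at M06-2X/6-311+G(d,p), 28.3 kcal/mol at ωB97X-D/6-311+G(d,p) and 29.8 kcal/mol at ωB97M-V/def2-TZVP. The blind forecast of 27.0 kcal/mol for the barrier in electronic energy above the minimum at the reactant end of the path at ωB97M-V/def2-TZVP//B3LYP-D3(BJ)/def2-SVP in the gas phase came out 2.8 kcal/mol too low.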